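Student: What happens in `c1ccc(O/[CH:1]=[CH:3]/[CH2:2][O:8][CH:5]=[CH2:6])cc1>>c1ccc(O[C@H:1]([CH2:6][CH:5]=[O:8])[CH:3]=[CH2:2])cc1`, and how high is the barrier of this step?

Tutor: Begin with the bonds that have to be made and broken: C6-C1 forms and O8-C2 breaks. The other four bonds that change keep their atoms and change their order. To see where all of them lie, read the reactant as one chain. C1 carries the phenoxy oxygen and is joined by a double bond to C3. C3 is bonded to C2, a methylene carbon, and C2 holds O8, the ether oxygen. On its other side O8 is bonded to C5, and C5 is joined by a double bond to C6, the terminal methylene carbon. So the molecule is an allyl vinyl ether with a phenoxy group on C1, the far alkene carbon of the allyl part.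

Written out, the chain runs C1, C3, C2, O8, C5, C6: six atoms and five bonds. The new bond C6-C1 joins its two ends, and O8-C2, the bond that breaks, is the middle bond of the chain.

Now go through the double bonds. C2-C3 rises to a double bond, and C3 and C2 become the vinyl group of the product. C3-C1 drops to a single bond, and C1 becomes a saturated carbon with four different substituents: a hydrogen, the phenoxy oxygen, that vinyl group and C6. C5-O8 rises to a double bond, and C5 becomes an aldehyde carbon. C6-C5 drops to a single bond, and C6 becomes the methylene carbon between C1 and the aldehyde group. The phenyl ring and its oxygen stay as they are, on C1.

At the saddle point the reacting atoms form a ring of six atoms, a chair. What remains is the height of that saddle point.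

Each number in a solvent rests on single points at the gas-phase geometries, in electronic energy at B3LYP-D3(BJ)/def2-SVP, and is set against the gas phase; the barrier is counted from the minimum at the reactant end of the path; up to 0.5 kcal/mol counts as about the same. The calculation finds a barrier of 24.9 kcal/mol in the gas phase for this rearrangement. The conductor-like model lowers the barrier by 1.1 kcal/mol in acetonitrile and lowers it by 0.6 kcal/mol in toluene. SMD lowers the barrier by 0.9 kcal/mol in acetonitrile and lowers it by 0.6 kcal/mol in toluene. The conductor-like model and SMD lie within 0.5 kcal/mol of each other in the barrier, for each solvent. The charges are IAO charges. The labelled atoms are the six of the chain as drawn, C1, C3, C2, O8, C5 and C6: at them C6-C1 forms, O8-C2 breaks, C5-O8 and C2-C3 rise to double bonds, and C6-C5 and C3-C1 drop to single bonds. At the transition state the labelled atoms bear 0.31 e more charge, signs aside, than at the reactant end of the path. Take 100 steps computed alike whose labelled atoms bear over 0.10 e more charge, signs aside, at the transition state: acetonitrile in the conductor-like model lowers the barrier in 71 of them, leaves it about the same in 20 and raises it in 9; this step is among the 71 with the lower barrier; in SMD acetonitrile lowers this step's barrier.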